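`[CH2:1]=[CH2:7].Fc1ccc([C:2](=[O:10])[O:3][OH:8])cc1>>[CH2:1]1[CH2:7][O:8]1.Fc1ccc([C:2]([OH:10])=[O:3])cc1`

`[CH2:1]=[CH2:7].C1CCC([C:2](=[O:10])[O:3][OH:8])C1>>[CH2:1]1[CH2:7][O:8]1.C1CCC([C:2]([OH:10])=[O:3])C1`

Each of the two reactions drawn here, read from left to right, is an epoxidation of an alkene by a peracid (the Prilezhaev reaction).

One swap separates the two drawings: the group on C2 is a 4-fluorophenyl ring in the 4-fluorophenyl member and a cyclopentyl ring in the cyclopentyl member. Everything else is shared, labels included. Ethene is the alkene in both, with C1 and C7 as its two methylene ends. The other molecule is the peracid: C2 is its carbonyl carbon, double-bonded to O10 and single-bonded to O3, and O3 carries O8, which carries H8.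

Now the bonds, the same in both members. O8 ends up on ethene: C1-O8 and C7-O8 form, and O8-O3 breaks. H8 ends up on O10: O8-H8 breaks and H8-O10 forms. C1-C7 drops to a single bond, C2-O10 drops to a single bond, and O3-C2 rises to a double bond.

The changed group is attached at C2, next to O3 and O10, two of the peracid oxygens that lose or gain a bond. The 4-fluorophenyl group is a six-membered ring with fluorine para to its point of attachment. The cyclopentyl group is a five-membered ring of carbons.

Oxirane, common to both members, is a three-membered ring. The second product is a carboxylic acid bearing the member's group on C2, with the former H8 on O10 and O3 as its carbonyl oxygen.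

The numbers compared are electronic energies in the gas phase; either member's barrier starts from the separated molecules; the energies at both levels rest on the geometries optimised at B3LYP-D3(BJ)/def2-SVP; gaps of 1.0 kcal/mol or less are left uncalled.

The 4-fluorophenyl member's barrier stands at 28.7 kcal/mol and the cyclopentyl member's at 30.6 kcal/mol at M06-2X/def2-TZVP: the 4-fluorophenyl member has the lower barrier, by 1.9 kcal/mol.

For the 4-fluorophenyl member the barrier at ωB97M-V/def2-TZVP is 24.8 kcal/mol, for the cyclopentyl member it is 26.8 kcal/mol; between the two lies a gap of 2.0 kcal/mol, the 4-fluorophenyl member being the lower.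

The 4-fluorophenyl member's barrier moves by -3.9 kcal/mol from M06-2X/def2-TZVP to ωB97M-V/def2-TZVP, the cyclopentyl member's by -3.8 kcal/mol; taken as the cyclopentyl member's barrier less the 4-fluorophenyl member's, the gap is +1.9 kcal/mol at M06-2X/def2-TZVP and +2.0 kcal/mol at ωB97M-V/def2-TZVP, a move of 0.1 kcal/mol.

Among 570 counted pairs that 412 reactions of the class form, a gap moves by 0.2 kcal/mol in the median where a barrier moves by 4.1 kcal/mol (sizes alone), and by 0.5 kcal/mol or less in eight pairs of ten; 443 of the pairs have a gap that is called at M06-2X/def2-TZVP: at ωB97M-V/def2-TZVP the order is kept in 422 of these, turned round in none and too close to call in 21; the count takes in this pair too.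

With a further pair of the class in view, the gap at ωB97M-V/def2-TZVP is estimated as the gap at M06-2X/def2-TZVP, plus or minus 0.5 kcal/mol in eight cases of ten; a single barrier is another matter: its median move, 4.1 kcal/mol, is at least twice the gap's, 0.2 kcal/mol; the 0.5 kcal/mol comes from the spread of the gaps' moves and says nothing of the error of either level.

For this pair the gap's move is 0.1 kcal/mol: within the 0.5 kcal/mol that covers eight cases of ten; and the order stands: the lower barrier is the 4-fluorophenyl member's at M06-2X/def2-TZVP and at ωB97M-V/def2-TZVP.

How often such an estimate holds was counted on some computed cases of the class; for further cases it may hold less often.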